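The forecaster could see the drawn structures, the bonds that change, the level and the medium. It could see no number of the calculation. Everything it had to work from starts with one line of structures. The step is `[CH:2]#[N+:9][NH-:5].COc1cccc([C:6]#[C:8]C)c1>>COc1cccc(-[c:6]2[nH:5][n:9][cH:2][c:8]2C)c1`.

The step drawn here, read from left to right, is a 1,3-dipolar cycloaddition of a nitrile imine to an alkyne.

Partner A is `[CH:2]#[N+:9][NH-:5]`, which bears C2, N5 and N9, and partner B is `C[C:8]#[C:6]c1cccc(OC)c1`, which bears C6 and C8.

What does the drawing itself say? In partner A, C2 is tied to N9 by a triple bond, N9 bears the formal positive charge, and N5 bears the formal negative charge. In partner B, C6 and C8 are joined by a triple bond. The aryl ring with its methoxy group stays on C6, and the methyl group stays on C8. Two new bonds form, C2-C8 and N5-C6. The product is a five-membered ring of C2, N9, N5, C6 and C8, with a hydrogen on N5.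

Where on the path should the transition state lie? The forecaster expected the new ring to make the step strongly downhill. It concluded that the transition state should come early, with both forming bonds still long.

How should the two forming bonds compare? The forecaster reasoned that the carbon end of partner A would be the better orbital partner. It expected C2-C8 to be the shorter of the two at the transition state, with N5-C6 the longer.

How high should the climb be? The forecaster argued that an internal alkyne should react more sluggishly than a terminal one. It reasoned that bringing two molecules together should also carry an entropic penalty in the free energy.

The calculation takes up the climb now. The setting, unless another is named: free energy (low modes after Grimme, 1 M), ωB97M-V/def2-TZVP//B3LYP-D3(BJ)/def2-SVP, the gas phase, with a barrier measured from the separated molecules. Split by partner, the 10.6 kcal/mol of electronic energy to distort partner A, the 8.2 kcal/mol of electronic energy to distort partner B and the electronic interaction energy of -10.8 kcal/mol between them add up to the barrier of 8.0 kcal/mol in electronic energy above the separated molecules at B3LYP-D3(BJ)/def2-SVP in the gas phase. The electronic distortion energy of partner B at B3LYP-D3(BJ)/def2-SVP in the gas phase, 8.2 kcal/mol, is smaller than that of partner A, 10.6 kcal/mol. With the free energy in place, the step stands at a barrier of 22.5 kcal/mol above the separated molecules, in free energy (low modes after Grimme, 1 M) at ωB97M-V/def2-TZVP//B3LYP-D3(BJ)/def2-SVP in the gas phase. The blind forecast of 23.0 kcal/mol for the barrier in free energy (low modes after Grimme, 1 M) above the separated molecules at ωB97M-V/def2-TZVP//B3LYP-D3(BJ)/def2-SVP in the gas phase came out 0.5 kcal/mol too high, which counts as a hit.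

And the two ends of the step? The calculation has a -89.8 kcal/mol reaction energy between the separate, relaxed molecules of the two sides, in free energy (low modes after Grimme, 1 M) at ωB97M-V/def2-TZVP//B3LYP-D3(BJ)/def2-SVP in the gas phase.

What does the structure at the top of the climb look like? The reacting atoms form a ring of five atoms there, and the optimised transition state has a single imaginary frequency of 395i cm-1. Take the carbon-carbon contact: the structure shows a C2-C8 distance of 2.31 Å at the transition state. The forecast of 2.20 Å for C2-C8 came out 0.11 Å too short, which counts as a hit. The nitrogen-carbon contact comes to an N5-C6 distance of 2.47 Å. The forecast of 2.50 Å for N5-C6 came out 0.03 Å too long, which counts as a hit. For scale, the finished ring has a C2-C8 distance of 1.42 Å at the product end of the path and an N5-C6 distance of 1.37 Å.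

Which frontier orbitals of the two partners stand closest, and does charge pass between them? The gap from the HOMO of partner B to the LUMO of partner A at B3LYP-D3(BJ)/def2-SVP, 5.3 eV, is smaller than the gap from the HOMO of partner A to the LUMO of partner B at B3LYP-D3(BJ)/def2-SVP, 5.7 eV. By bond order is meant the Wiberg bond order in the IAO basis, by charge the IAO charge, at B3LYP-D3(BJ)/def2-SVP. Partner A has given up 0.04 e of charge at the transition state, and partner B has taken up 0.04 e of charge at the transition state.

How far have the two new bonds come at the top? The optimised structure shows a bond order of 0.24 for C2-C8 at the transition state and a bond order of 0.17 for N5-C6. C2-C8 stands at 18% of its change in bond order, and N5-C6 stands at 14% of its change in bond order. On average the two forming bonds stand at 16% of their change in bond order. The blind forecast that the transition state would be early holds: the saddle point is early.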